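`C[C:8]#[N+:9][CH2-:2].COC[C:1]#[C:3]C>>COC[C:1]1=[C:3](C)[C:8](C)=[N:9][CH2:2]1`

`C[C:8]#[N+:9][CH2-:2].CO[C:1]#[C:3]C>>CO[C:1]1=[C:3](C)[C:8](C)=[N:9][CH2:2]1`

Each of the two reactions drawn here, read from left to right, is a 1,3-dipolar cycloaddition of a nitrile ylide to an alkyne.

The methoxymethyl member and the methoxy member start from one and the same nitrile ylide, drawn with a positive charge on N9 and a negative charge on the methylene carbon C2. N9 stands between C2 and the nitrile carbon C8, which carries a methyl group. The partner in each member is an alkyne whose triple bond joins C1 and C3, and C3 carries a methyl group in both. The bond changes are also shared: two bonds form, C8-C3 and C2-C1, and no bond breaks as drawn. C3-C1 is triple in the alkyne and double in the product, and the triple bond of the ylide is likewise drawn double in the product.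

The one group that is changed sits directly on C1, an atom that gains a bond. In the methoxymethyl member, a methylene carbon links C1 to the oxygen of the group; in the methoxy member, the oxygen is bonded to C1 itself.

Each product is a five-membered ring of four carbons and one nitrogen, with two double bonds. Its atoms run C1, C3, C8, N9, C2 and back to C1, and C1 still bears the changed group.

Each structure is optimised at B3LYP-D3(BJ)/def2-SVP, and the harmonic frequencies are computed on it at the same level; which barrier is the lower is said only for gaps over 1.0 kcal/mol; all barriers here come from one level, B3LYP-D3(BJ)/def2-SVP, in the gas phase; the two barriers have the same kind of zero: the separated molecules; a free energy here means 298.15 K and an ideal gas at 1 atm for every molecule; from two separated molecules a barrier in free energy also counts the free motion that is lost when the two move as one at the saddle point, which the electronic energy leaves out.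

In electronic energy the barrier is 6.3 kcal/mol for the methoxymethyl member and 7.9 kcal/mol for the methoxy member, a gap of 1.6 kcal/mol with the methoxymethyl member as the lower.

The methoxymethyl member's barrier stands at 19.8 kcal/mol and the methoxy member's at 21.0 kcal/mol in free energy; the gap is 1.2 kcal/mol, and the lower barrier is the methoxymethyl member's.

The methoxymethyl member's barrier moves by +13.5 kcal/mol from electronic energy to free energy, the methoxy member's by +13.1 kcal/mol; taken as the methoxy member's barrier less the methoxymethyl member's, the gap is +1.6 kcal/mol in electronic energy and +1.2 kcal/mol in free energy, a move of 0.4 kcal/mol.

Over 242 counted pairs, made of 245 reactions of this class, the same change of the kind of energy moves a barrier by 12.3 kcal/mol in the median and a pair's gap by 0.5 kcal/mol, sizes without sign; eight of ten gaps move by 1.0 kcal/mol or less; 167 of the pairs have a gap that is called in electronic energy: in free energy the order is kept in 147 of these, turned round in 1 and too close to call in 19; the class's count takes in this pair too.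

Turning to a further pair of the class, what the gap is in electronic energy serves as the estimate in free energy, and eight of ten stay within 1.0 kcal/mol of that; the barriers themselves move at least twice as far: 12.3 kcal/mol in the median against 0.5 kcal/mol; these numbers leave aside how near the harmonic treatment comes to the truth.

The gap of this pair moves by 0.4 kcal/mol, which lies within the 1.0 kcal/mol that covers eight cases of ten; the pair's order holds: the methoxymethyl member has the lower barrier in electronic energy and in free energy.

How often such an estimate holds was counted on some computed cases of the class; for further cases it may hold less often.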